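I start with the bonds in `[CH:3]#[N+:9][CH2-:7].COC[N:5]=[C:2](C)C>>COC[N:5]1[CH2:7][N:9]=[CH:3][C:2]1(C)C`. C3-C2 forms. C7-N5 forms. C2-N5 drops to a single bond. C3-N9 drops from a triple to a double bond. C3 carries one hydrogen and sits on N9, which bears the formal positive charge. C7 is the methylene end, with the formal negative charge. C2 carries two methyl groups. N5 carries the methoxymethyl group. The product holds a five-membered ring. As drawn, from left to right, this step is a 1,3-dipolar cycloaddition of a nitrile ylide to an imine.

Now I write down what is open. How high is the barrier of this step? From which starting point do I count it? Does the number move when I change the method on the same geometries? Does it move when I surround the molecules with a continuum? And where does the step end?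

I need a convention for the count. Unless something else is named, an energy here is an electronic energy at ωB97M-V/def2-TZVP on geometries from B3LYP-D3(BJ)/def2-SVP in the gas phase, and a barrier is counted from the separated molecules. I commit to that zero. The climb comes out as a 6.5 kcal/mol barrier in electronic energy above the separated molecules at ωB97M-V/def2-TZVP//B3LYP-D3(BJ)/def2-SVP in the gas phase.

The minimum at the reactant end of the path is a starting point of its own. Counted from there, the saddle point has a 12.8 kcal/mol barrier in electronic energy above the complex of the two partners at ωB97M-V/def2-TZVP//B3LYP-D3(BJ)/def2-SVP in the gas phase. I take the next question to the level of the geometries. How far apart do the two zeros lie there? Counted from the complex of the two partners the barrier in electronic energy at B3LYP-D3(BJ)/def2-SVP in the gas phase is 8.3 kcal/mol higher than counted from the separated molecules. Keep basis-set superposition in mind: with a double-zeta basis, partners that sit close use each other's basis functions, so the complex and the saddle point both come out a few kcal/mol too low relative to the separated molecules.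

That settles the starting point. Now the method. On the geometries optimised at B3LYP-D3(BJ)/def2-SVP, the saddle point's and those of the minima on both sides, the barrier in electronic energy above the separated molecules in the gas phase comes to 3.4 kcal/mol at B3LYP-D3(BJ)/def2-SVP, 2.5 kcal/mol at PBE0-D3(BJ)/def2-SVP, 5.0 kcal/mol at PBE0-D3(BJ)/def2-TZVP, 6.8 kcal/mol at ωB97X-D/6-311+G(d,p) and 6.5 kcal/mol at ωB97M-V/def2-TZVP. I take the shifts one at a time, each against the geometry's own level. To begin with, set against B3LYP-D3(BJ)/def2-SVP, PBE0-D3(BJ)/def2-SVP//B3LYP-D3(BJ)/def2-SVP moves the barrier, counted from the separated molecules, by 0.9 kcal/mol, which counts as about the same, both in electronic energy in the gas phase. With the bigger basis in the same family, set against B3LYP-D3(BJ)/def2-SVP, PBE0-D3(BJ)/def2-TZVP//B3LYP-D3(BJ)/def2-SVP raises the barrier, counted from the separated molecules, by 1.6 kcal/mol, both in electronic energy in the gas phase. Then the remaining one of the three: set against B3LYP-D3(BJ)/def2-SVP, ωB97X-D/6-311+G(d,p)//B3LYP-D3(BJ)/def2-SVP raises the barrier, counted from the separated molecules, by 3.4 kcal/mol, both in electronic energy in the gas phase.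

The surroundings come last, and I try two solvents, each with two continuum models. For the first solvent, going from the gas phase to a conductor-like polarizable continuum model of acetonitrile at B3LYP-D3(BJ)/def2-SVP, in electronic energy, raises the barrier, counted from the separated molecules, by 4.6 kcal/mol, and going from the gas phase to the SMD (solvation model based on density) continuum model of acetonitrile at B3LYP-D3(BJ)/def2-SVP, in electronic energy, raises the barrier, counted from the separated molecules, by 4.2 kcal/mol. For the second solvent, going from the gas phase to a conductor-like polarizable continuum model of toluene at B3LYP-D3(BJ)/def2-SVP, in electronic energy, raises the barrier, counted from the separated molecules, by 2.5 kcal/mol, and going from the gas phase to the SMD (solvation model based on density) continuum model of toluene at B3LYP-D3(BJ)/def2-SVP, in electronic energy, raises the barrier, counted from the separated molecules, by 2.0 kcal/mol.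

One question remains: where does the step lead? The path shows a reaction energy in electronic energy between the minima at the two ends of the path at B3LYP-D3(BJ)/def2-SVP in the gas phase that comes to -52.4 kcal/mol. The step delivers a reaction energy in electronic energy between the minima at the two ends of the path at ωB97M-V/def2-TZVP//B3LYP-D3(BJ)/def2-SVP in the gas phase that comes to -59.0 kcal/mol.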